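`C[C:8]1(C)[C:5](=O)[O:6][C@H:4]1c1ncco1`

Start with the bonds C8-C5 and C4-O6, and find them in the reaction as drawn: `C[C:8]1(C)[C:5](=O)[O:6][C@H:4]1c1ncco1>>C[C:8](C)=[CH:4]c1ncco1.O=[C:5]=[O:6]`. As drawn, from left to right, this step is a loss of carbon dioxide from a beta-lactone ([2+2] cycloreversion to an alkene). What do you have on the left? The reactant, `C[C:8]1(C)[C:5](=O)[O:6][C@H:4]1c1ncco1`, holds a four-membered ring. Its ring atoms, in sequence, are C4, O6, C5 and C8, with C8 bonded to C4. C5 is the carbonyl carbon, bearing an exocyclic oxygen as well as O6. C8 carries two methyl groups. C4 carries one hydrogen and the oxazole ring, attached through the ring carbon that stands between nitrogen and oxygen, and C4 is a stereocentre as drawn. What do you find on the right? Two separate molecules: the alkene `C[C:8](C)=[CH:4]c1ncco1` and carbon dioxide, `O=[C:5]=[O:6]`. Which bonds are gone? C8-C5 breaks and C4-O6 breaks. Where do the four ring atoms end up? C8 and C4 stand in the alkene, C5 and O6 in carbon dioxide. Which bonds are new? You will find no new pair of atoms joined. C8-C4 rises to a double bond, and O6-C5 rises to a double bond. In the alkene, C4 is no longer a stereocentre. One set of geometries, optimised at B3LYP-D3(BJ)/def2-SVP, serves both levels; all energies are electronic energies in the gas phase; a reaction energy is the difference between the separate, relaxed molecules of the two sides. At B3LYP/def2-SVP this step's reaction energy is -21.7 kcal/mol; at B3LYP-D3(BJ)/def2-SVP it is -17.0 kcal/mol: the reaction energy shifts by +4.7 kcal/mol. Among the 172 steps counted for this class, shifts run from +3.4 kcal/mol to +4.8 kcal/mol in eight cases of ten, with a median of +4.2 kcal/mol; among those counted, this step lies inside that span. Given a further step of the class, add 4.2 kcal/mol to its reaction energy at B3LYP/def2-SVP to estimate the one at B3LYP-D3(BJ)/def2-SVP, usually to within 0.8 kcal/mol (how far that span reaches from its median); the margin is on the shift between the two levels alone, not on how accurate either level is. This step by the rule: -21.7 kcal/mol plus 4.2 kcal/mol comes to -17.5 kcal/mol, against -17.0 kcal/mol at B3LYP-D3(BJ)/def2-SVP; the difference, 0.5 kcal/mol, is inside the margin.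

How often such an estimate holds was counted on some computed cases of the class; for further cases it may hold less often.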